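The forecaster could see the structures and the bonds that change, and it could see no number of the calculation. The reaction as drawn is `[c:9]1([C@H]2CC(c3ccccc3Br)=NN2C(=O)C)ccc(O)[c:4]([cH:6]1)N.[CH3:7]>>c1cc(Br)c(C2C[C@H]([C:9]3=CC=C([C:4]([C@H:6]3[CH3:7])N)O)N(C(=O)C)N=2)cc1`.

The step is an addition of a small carbon radical to a ring carbon of a six-membered aromatic ring.

Which atoms take part? C6 carries a hydrogen and lies between C4, which bears the amino group, and C9, which bears the five-membered ring. C6-C7 forms, and in the product C6 bears the methyl group. C4-C6 and C9-C6 belong to the aromatic ring in the reactant and are drawn as single bonds in the product.

What should the barrier be? The forecaster reasoned that the ring gives up its aromatic stabilisation as C6 turns tetrahedral. It argued that this cost should create a real barrier in an exothermic step. The forecaster reasoned from methyl addition to plain benzene as its reference. It thought the amino group on C4 would stabilise the developing radical through its lone pair. The forecaster judged that the substituent on C9 would add a small further benefit. It assumed that the hydroxyl group would help little. The forecaster concluded that the barrier should lie a little below the benzene value.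

How long should the forming bond be? The forecaster reasoned that an exothermic step should have an early transition state. It pictured the forming bond as long and the methyl group as only slightly pyramidalised.

Barriers count from the separate molecules, as gas-phase electronic energy, if nothing else is said. Both geometries and energies were computed with a neural network potential, OrbMol v2.

What energies does the step carry? Between its two sides, the calculation finds a -16.8 kcal/mol reaction energy, between the separated, relaxed molecules of the two sides. The climb comes out as a 6.8 kcal/mol barrier. The blind guess of 7.5 kcal/mol for the barrier lay 0.7 kcal/mol too high. The path began from one starting conformer.

What do the bonds at C6 look like? The optimised structures have C4-C6 of length 1.38 Å at the path's start, beside C9-C6 measuring 1.39 Å at the start of the path. Next come C4-C6 at 1.41 Å in the transition structure and C9-C6 at 1.42 Å at the saddle point. Then come C4-C6 at 1.50 Å at the product end of the path and C9-C6 at 1.51 Å at the end of the path.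

And the new bond? The product side has C6-C7 measuring 1.55 Å in the path's last minimum. The saddle point has C6-C7 of length 2.17 Å at the saddle. The forecast of 2.28 Å for C6-C7 ended up 0.11 Å too long. The potential aims to copy ωB97M-V with def2-TZVPD. The energy of the separated reactants was raised by four tenths of a kcal/mol, to agree with DFT on related steps.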